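`CC(C)(c1ccoc1)[C:8]#[CH:6].C[S:5][OH:4]>>CC(C)(c1ccoc1)[C:8](=[CH2:6])[S@:5](C)=[O:4]`

`CC(C)(c1cccc(Cl)c1)[C:8]#[CH:6].C[S:5][OH:4]>>CC(C)(c1cccc(Cl)c1)[C:8](=[CH2:6])[S@@:5](C)=[O:4]`

One class holds both reactions shown: taken from left to right as drawn, either one is a syn addition of a sulfenic acid to an alkyne over five centres, giving the vinyl sulfoxide.

The 3-furyl member carries a 3-furyl group at the position where the 3-chlorophenyl member carries a 3-chlorophenyl group. The 3-furyl group is a five-membered ring with one ring oxygen; the 3-chlorophenyl group is a six-membered carbon ring bearing one chlorine atom.

On the left-hand side of each reaction stand two molecules: a terminal alkyne with the triple bond C6-C8, and the sulfenic acid, in which S5 bears a methyl group and O4, and O4 bears H4. The right-hand side of each reaction is one molecule, the vinyl sulfoxide. Two new bonds are drawn there: C6-H4, which gives the terminal carbon C6 its second hydrogen, and C8-S5, which joins the sulfur to the internal alkyne carbon. O4-H4 is gone. C6-C8, triple on the left-hand side, is drawn double on the right-hand side, and the sulfur-oxygen bond, single on the left-hand side, is drawn double on the right-hand side.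

The changed group stands on a carbon that also bears two methyl groups, and that carbon is bonded to C8. The group therefore sits further off from the atoms whose bonds change: one carbon lies between it and C8, on the left-hand side and on the right-hand side alike.

The four numbers rest on the structures optimised at B3LYP-D3(BJ)/def2-SVP, on which the harmonic frequencies are computed at the same level; either member's reaction energy is a difference between the separate, relaxed molecules of the two sides: right-hand side less left-hand side; only the kind of energy changes; level and medium stay B3LYP-D3(BJ)/def2-SVP and the gas phase; which member has the lower, that is the more negative, reaction energy is said only for differences above 1.0 kcal/mol; the conditions behind a free energy are an ideal gas at 1 atm for each molecule, and 298.15 K; two molecules end as one in both reactions: translation and rotation are given up for vibration, a loss of entropy that the free energy counts and the electronic energy does not.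

For the reaction energy in electronic energy the calculation returns -27.6 kcal/mol for the 3-furyl member and -27.6 kcal/mol for the 3-chlorophenyl member: to the tenth the two values agree, too close to call.

The reaction energies in free energy are -12.1 kcal/mol (the 3-furyl member) and -10.7 kcal/mol (the 3-chlorophenyl member), so that the 3-furyl member lies 1.4 kcal/mol lower.

The 3-chlorophenyl member's reaction energy less the 3-furyl member's equals the energy of an exchange on paper, in which the 3-chlorophenyl member's reaction runs forwards and the 3-furyl member's backwards.

The step from electronic energy to free energy changes the reaction energy of the 3-furyl member by +15.5 kcal/mol and that of the 3-chlorophenyl member by +16.9 kcal/mol; the difference between the two changes by 1.4 kcal/mol, from 0.0 kcal/mol to +1.4 kcal/mol.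

For 217 pairs from 172 reactions of the class, one reaction energy shifts by 14.9 kcal/mol and a pair's difference by 0.4 kcal/mol (median sizes); in eight pairs out of ten the difference changes by 0.8 kcal/mol at most; a lower member can be named in electronic energy in 144 pairs: in free energy the same member is lower in 135, the other in none, and the call is too close in 9; this pair was itself counted.

On a further pair from this class, the difference in free energy can be put equal to the one in electronic energy, a rule that is off by 0.8 kcal/mol or less eight times out of ten; the ranking is kept in 135 of 144 ranked pairs; for a single reaction energy the median shift is 14.9 kcal/mol, two times the difference's 0.4 kcal/mol or more; what is measured is the change of the kind of energy, not the error of the harmonic treatment.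

Held against that rule, this pair's difference changes by 1.4 kcal/mol, outside the rule's 0.8 kcal/mol; the call is too close in electronic energy; in free energy the lower reaction energy belongs to the 3-furyl member.

How often such an estimate holds was counted on some computed cases of the class; for further cases it may hold less often.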